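The forecaster could see the two drawn structures, the bonds that change, the method and the medium; it saw no geometry of the saddle point and no energy. The reactant is `[H]/N=[C:6](\N)[N:3](C)/[C:5](N)=[CH:9]\C` and the product is `[H]/N=[C:6](\N)[C@@H:9](C)/[C:5](N)=[N:3]\C`. In the reactant the amidine carbon C6 is bonded to N3, N3 is bonded to C5, and C5 carries a double bond to C9. In the product C6 is bonded to C9, and the double bond stands between C5 and N3. Read off the drawings, C6-C9 forms and N3-C6 breaks. N3-C5 rises to a double bond. C5-C9 drops to a single bond. The four atoms C6, N3, C5 and C9 make up the ring of the transition state.

The forecaster reasoned that a four-membered ring of this kind gives poor orbital overlap, so that the barrier should be high. It reasoned that the two nitrogens on the migrating carbon would steady positive charge there, and that the nitrogen left behind could carry negative charge. The forecaster pictured a transition state with separated charges, which it thought would be costly in the gas phase. The forecaster argued that the bond broken and the bond made should be of like strength. It reasoned that the enamine given up would be roughly paid back by the imine made. From that the forecaster expected a reaction close to thermoneutral and a central transition state. Both partial bonds should then be long, the forecaster thought, and it expected the carbon-carbon contact to be the longer of the two. The forecaster reasoned that carbon-carbon bonds are longer than carbon-nitrogen bonds, and that the bridging carbon would lean toward the atom it comes from.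

Now the geometry of the saddle point, where the calculation gives 2.00 Å for C6-C9 and 1.54 Å for N3-C6 at the transition state. A word on terms: charges are IAO charges and bond orders are Wiberg bond orders in the IAO basis, at B3LYP-D3(BJ)/def2-SVP on the data set's geometries. At the saddle point the calculation gives a bond order of 0.47 for C6-C9 at the transition state and a bond order of 0.79 for N3-C6. The other two ring bonds show a bond order of 1.46 for N3-C5 and a bond order of 1.07 for C5-C9. On how far each has come: C6-C9 stands at 48% of its change in bond order, and N3-C6 stands at 29% of its change in bond order. On the two changing bonds: C6-C9 is further along than N3-C6 at the transition state. For the pair, the two forming and breaking bonds have made 38% of their change in bond order on average at the transition state. The charges come out as a charge of 0.33 e on C6, a charge of -0.13 e on N3 and a charge of -0.33 e on C9.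

Next comes the question of height. On the convention: unless something else is named, an energy here is an electronic energy at B3LYP-D3/TZVP in the gas phase, and a barrier is counted from the reactant as the data set optimised it on its own. The RGD1 data set reports no path followed from this saddle point at a DFT level; it assigned the saddle point to this reaction with a trained classifier; the energies, at B3LYP-D3/TZVP, are the set's own, and the bond orders and charges are ours, at B3LYP-D3(BJ)/def2-SVP on the set's geometries. For the forward step the calculation gives a 50.1 kcal/mol barrier in electronic energy at B3LYP-D3/TZVP in the gas phase (above the reactant as the data set optimised it on its own). Between the two sides it gives a -11.3 kcal/mol reaction energy in electronic energy at B3LYP-D3/TZVP in the gas phase (between the molecules of the two sides, each as the data set optimised it on its own). At this level, and counted this way, the calculation puts the reaction further downhill than the forecaster's guess of close to thermoneutral. For the way back it gives a reverse barrier of 61.4 kcal/mol in electronic energy at B3LYP-D3/TZVP in the gas phase (above the product as the data set optimised it on its own).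

On the barrier: the blind forecast of 42.0 kcal/mol for the barrier in electronic energy at B3LYP-D3/TZVP in the gas phase (above the reactant as the data set optimised it on its own) was 8.1 kcal/mol too low. On the place of the transition state: the blind forecast that the transition state would be central does not hold: this is an early transition state. On the forming bond: the blind forecast of 2.15 Å for C6-C9 at the transition state was 0.15 Å too long, which counts as a hit. On the breaking bond: the forecast of 1.95 Å for N3-C6 was 0.41 Å too long.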